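Bonds to make and break in `CC(C)C[C:1]([C:2]1=[C:9]([CH3:3])CCC1)=[O:7]>>CC(C)C/[C:1](=[C:2]1\CCC[C:9]1=[CH2:3])[OH:7]`: H3-O7 forms and H3-C3 breaks. As drawn, from left to right, this step is a [1,5] sigmatropic shift of hydrogen from a methyl group, cis to the carbonyl group, to the oxygen of an enone or enal, giving a dienol.

Note to self on the reactant, `[CH3:3][C:9]1=[C:2]([C:1](=[O:7])CC(C)C)CCC1`: it is a ketone on a five-membered carbocycle. Ring carbons C2 and C9 share the ring's one double bond, and three methylene carbons close the ring between them. C2 carries the carbonyl carbon C1, which holds O7 and an isobutyl group. C9 carries the methyl carbon C3, and H3 is one of the three hydrogens on C3. The heavy-atom chain between the two ends of the shift, as drawn, runs C3, C9, C2, C1, O7. Along that chain, C1-O7 drops to a single bond and C9-C2 drops to a single bond, while C2-C1 rises to a double bond and C3-C9 rises to a double bond. What is new in the product, `[CH2:3]=[C:9]1CCC/[C:2]1=[C:1](/[OH:7])CC(C)C`: O7 is a hydroxyl oxygen bearing the former H3, C1 is doubly bonded to ring carbon C2, and C3 is a methylene end on C9.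

In this class one molecule passes through the saddle point; level, geometries and harmonic frequencies: B3LYP-D3(BJ)/def2-SVP, gas phase; both barriers count from the reactant at its lowest located minimum. To the electronic barrier is added the change in zero-point energy, the energy that a molecule's vibrations keep even at absolute zero. -2.5 kcal/mol: that is the correction of this step, whose barrier is 30.0 kcal/mol in electronic energy and 27.5 kcal/mol with zero-point energy. -2.6 kcal/mol is the median correction over 225 of the class's steps, and -2.8 kcal/mol to -2.5 kcal/mol holds four in five of them; the step told here lies at the upper end of that range. Expect a further step's barrier with zero-point energy to be its electronic barrier less 2.6 kcal/mol, with a margin of 0.2 kcal/mol, as in at least four of five counted steps of the class. For this step the median correction gives 27.4 kcal/mol, the computed barrier 27.5 kcal/mol: a gap of 0.1 kcal/mol, inside the margin.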